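`c1coc([C:1]#[C:4][CH2:2][O:8][CH:6]=[CH2:9])c1`

Start with the ring of atoms in which the bonds change, everyone: at the saddle point of this step the reacting atoms form a ring of six, namely C1, C4, C2, O8, C6 and C9. Here is the step as drawn: `c1coc([C:1]#[C:4][CH2:2][O:8][CH:6]=[CH2:9])c1>>c1coc([C:1]([CH2:9][CH:6]=[O:8])=[C:4]=[CH2:2])c1`. Walk along the reactant and you meet those atoms as an open chain. C1 carries the five-membered oxygen ring and is triply bonded to C4. C4 is joined to the methylene carbon C2, C2 to O8, O8 to C6, and C6 is doubly bonded to the terminal carbon C9.

What has to change on the way to the product? C9-C1 forms and O8-C2 breaks. C6-O8 rises to a double bond, which gives the aldehyde group, and C2-C4 rises to a double bond. C9-C6 drops to a single bond. C4-C1, triple in the reactant, is drawn double in the product. As drawn, from left to right, this step is a propargyl Claisen-type [3,3]-sigmatropic rearrangement to an allene.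

Where do the structures come from? The saddle point and the minima on both sides were optimised at B3LYP-D3(BJ)/def2-SVP, and every other level you will meet here is a single point on those structures. Two questions are open. How high is the barrier, and what is the reaction energy? And how far do those numbers differ from level to level?

The setting, unless another is named: electronic energy, B3LYP-D3(BJ)/def2-SVP, the gas phase, with a barrier measured from the reactant at its lowest located minimum. For the step in front of you, the calculation gives a barrier of 28.3 kcal/mol at B3LYP-D3(BJ)/def2-SVP in the gas phase, in electronic energy, above the reactant at its lowest located minimum. The step as a whole comes with a -22.8 kcal/mol reaction energy at B3LYP-D3(BJ)/def2-SVP in the gas phase, in electronic energy, between the reactant and the product, each at its lowest located minimum.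

What happens if you change the basis set alone? That change brings a barrier of 27.2 kcal/mol at B3LYP-D3(BJ)/def2-TZVP//B3LYP-D3(BJ)/def2-SVP in the gas phase, in electronic energy, above the reactant at its lowest located minimum. The step as a whole then carries a -22.1 kcal/mol reaction energy at B3LYP-D3(BJ)/def2-TZVP//B3LYP-D3(BJ)/def2-SVP in the gas phase, in electronic energy, between the reactant and the product, each at its lowest located minimum. Set against B3LYP-D3(BJ)/def2-SVP, B3LYP-D3(BJ)/def2-TZVP//B3LYP-D3(BJ)/def2-SVP lowers the barrier, counted from the reactant at its lowest located minimum, by 1.1 kcal/mol; both barriers are in electronic energy in the gas phase.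

Now go back to the basis set of the geometry's own level and swap the functional. With that swap you get a barrier of 30.0 kcal/mol at PBE0-D3(BJ)/def2-SVP//B3LYP-D3(BJ)/def2-SVP in the gas phase, in electronic energy, above the reactant at its lowest located minimum. The reaction energy now stands as a -23.8 kcal/mol reaction energy at PBE0-D3(BJ)/def2-SVP//B3LYP-D3(BJ)/def2-SVP in the gas phase, in electronic energy, between the reactant and the product, each at its lowest located minimum. Set against B3LYP-D3(BJ)/def2-SVP, PBE0-D3(BJ)/def2-SVP//B3LYP-D3(BJ)/def2-SVP raises the barrier, counted from the reactant at its lowest located minimum, by 1.7 kcal/mol; both barriers are in electronic energy in the gas phase.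

And a further functional on that same basis set? The answer is a barrier of 34.3 kcal/mol at ωB97X-D/def2-SVP//B3LYP-D3(BJ)/def2-SVP in the gas phase, in electronic energy, above the reactant at its lowest located minimum. Beside it stands a -23.6 kcal/mol reaction energy at ωB97X-D/def2-SVP//B3LYP-D3(BJ)/def2-SVP in the gas phase, in electronic energy, between the reactant and the product, each at its lowest located minimum. Set against B3LYP-D3(BJ)/def2-SVP, ωB97X-D/def2-SVP//B3LYP-D3(BJ)/def2-SVP raises the barrier, counted from the reactant at its lowest located minimum, by 6.0 kcal/mol; both barriers are in electronic energy in the gas phase.

One level remains, and it differs from the geometry's own in functional and basis set both. What does it give? You get a barrier of 32.6 kcal/mol at M06-2X/6-31G(d)//B3LYP-D3(BJ)/def2-SVP in the gas phase, in electronic energy, above the reactant at its lowest located minimum. For the whole step there is a -21.0 kcal/mol reaction energy at M06-2X/6-31G(d)//B3LYP-D3(BJ)/def2-SVP in the gas phase, in electronic energy, between the reactant and the product, each at its lowest located minimum. Set against B3LYP-D3(BJ)/def2-SVP, M06-2X/6-31G(d)//B3LYP-D3(BJ)/def2-SVP raises the barrier, counted from the reactant at its lowest located minimum, by 4.3 kcal/mol; both barriers are in electronic energy in the gas phase.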